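The forecaster thought the ylide would be very reactive, with no stabilizing groups on it. The step in front of it is `[CH2:1]=[NH+:6][CH2-:9].Fc1ccc(C[C:3]#[CH:2])cc1>>Fc1ccc(C[C:3]2=[CH:2][CH2:1][NH:6][CH2:9]2)cc1`. The step drawn here, read from left to right, is a 1,3-dipolar cycloaddition of an azomethine ylide to an alkyne. Partner A is `[CH2:1]=[NH+:6][CH2-:9]`, which bears C1, N6 and C9, and partner B is `[CH:2]#[C:3]Cc1ccc(F)cc1`, which bears C2 and C3.

What must change in the drawn structures? Two bonds form, C1-C2 and C9-C3, and a five-membered ring closes through N6. C1-N6 drops to a single bond. In the product the triple bond C2-C3 has become the double bond of the ring. C3 carries the fluorinated benzyl group and C2 carries a hydrogen. N6 gives up its formal positive charge and C9 its formal negative one.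

How high should the barrier be? The forecaster reasoned that so bare an ylide would need a very small electronic barrier. It argued that the cost in free energy would come chiefly from bringing two molecules together and freezing their rotations and translations. It expected the barrier to rest on that cost.

How far along should the saddle point lie? The forecaster expected an early transition state. It reasoned that so reactive a dipole would cross the saddle with bonding only partly developed.

Should the two forming bonds match at that point? The forecaster expected them to be unequal. It judged the terminal carbon C2 to be the better electrophilic site of the alkyne, and it expected C1-C2 to be the shorter bond. C9-C3 should be the longer one, at the substituted carbon.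

How high is the barrier in the calculation? Unless something else is named, barriers are counted from the separated molecules and given in free energy (low modes after Grimme, 1 atm), in the gas phase, at ωB97M-V/def2-TZVP//B3LYP-D3(BJ)/def2-SVP. In the calculation, the barrier in free energy (low modes after Grimme, 1 atm) above the separated molecules in the gas phase, always with the saddle point and the minima on both sides as optimised at B3LYP-D3(BJ)/def2-SVP, comes to 12.4 kcal/mol at B3LYP-D3(BJ)/def2-SVP, 11.1 kcal/mol at B3LYP-D3(BJ)/6-31G(d), 14.6 kcal/mol at B3LYP-D3(BJ)/def2-TZVP, 13.0 kcal/mol at PBE0-D3(BJ)/def2-TZVP and 14.4 kcal/mol at ωB97M-V/def2-TZVP. The blind forecast of 16.0 kcal/mol for the barrier in free energy (low modes after Grimme, 1 atm) above the separated molecules at ωB97M-V/def2-TZVP//B3LYP-D3(BJ)/def2-SVP in the gas phase was 1.6 kcal/mol too high, which counts as a hit. The drawn step as a whole comes with a -69.1 kcal/mol reaction energy in free energy (low modes after Grimme, 1 atm) between the separate, relaxed molecules of the two sides at ωB97M-V/def2-TZVP//B3LYP-D3(BJ)/def2-SVP in the gas phase.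

What does the saddle point cost each partner? The electronic distortion energy of partner A at B3LYP-D3(BJ)/def2-SVP in the gas phase, 4.5 kcal/mol, is smaller than that of partner B, 6.2 kcal/mol. Beside these costs stands an electronic interaction energy of -12.2 kcal/mol between the two distorted partners at the transition state at B3LYP-D3(BJ)/def2-SVP in the gas phase.

Which pair of orbitals lies closer? The gap from the HOMO of partner B to the LUMO of partner A at B3LYP-D3(BJ)/def2-SVP, 6.8 eV, is larger than the gap from the HOMO of partner A to the LUMO of partner B at B3LYP-D3(BJ)/def2-SVP, 3.7 eV.

Which way does charge move on the way to the saddle point? The bond orders are of Wiberg's kind, in the IAO basis and the charges are IAO charges, at B3LYP-D3(BJ)/def2-SVP. Partner A has given up 0.13 e of charge at the transition state, and partner B has taken up 0.13 e of charge at the transition state. Partner A shows C1 with a charge of -0.37 e at the reactant end of the path and C1 with a charge of -0.30 e at the transition state. For its other carbon the pair is C9 with a charge of -0.39 e at the reactant end of the path and C9 with a charge of -0.31 e at the transition state.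

How long are the forming bonds at the saddle point? The optimised structure has C1-C2 measuring 2.52 Å. The forecast of 2.25 Å for C1-C2 was 0.27 Å too short. The other forming bond comes next, with C9-C3 measuring 2.50 Å. The forecast of 2.45 Å for C9-C3 was 0.05 Å too short, which counts as a hit.

Do the two forming bonds keep pace? The path runs in one stage, and along the path C1-C2 and C9-C3 change together. At the transition state, C1-C2 and C9-C3 are about equally far along, with a synchronicity of 0.98 at the transition state.

How far have the bonds come at the saddle point? The structure has C1-C2 with a bond order of 0.21 at the transition state and C9-C3 with a bond order of 0.20. Among the bonds already present are C1-N6 with a bond order of 1.36, N6-C9 with a bond order of 1.36 and C2-C3 with a bond order of 2.65. The two forming bonds have made 20% of their change in bond order on average. The blind forecast that the transition state would be early holds: this is an early transition state.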